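`[H]/N=[CH:3]\[CH2:9][C:8](=O)[CH2:4]O`

Which bonds have to be made and broken among C3, C4, C8 and C9 is read from the reaction `[H]/N=[CH:3]\[CH2:9][C:8](=O)[CH2:4]O>>[H]/N=[CH:3]\[CH2:4]O.O=[C:8]=[CH2:9]`. A carbon-carbon bond forms, two carbon-carbon bonds break and a carbon-carbon single bond becomes a double bond: this pattern the step shares with the other members of its class, steps that start from one molecule, all from two public data sets, all recomputed at one level. Of a structure only the changing bonds, and which of them have an atom in common, decide on membership; 10 non-hydrogen atoms is the largest member's size. The reactant is one open-chain molecule, a ketone with an imine at one end of its carbon chain and a hydroxyl group at the other. The carbon chain has C3, C9, C8 and C4 in sequence. C3 is the imine carbon: it carries one hydrogen and a double bond to a nitrogen that bears a hydrogen of its own. C9 is a methylene group between C3 and C8. C8 is the carbonyl carbon of the ketone. C4 is a methylene group that carries the hydroxyl group. C4-C3 forms, while C4-C8 and C9-C3 break. C9-C8 rises to a double bond. At the saddle point the reacting atoms C3, C4, C8 and C9 form a ring of four atoms. The step ends in two molecules: a ketene, in which C8 now bears two double bonds, to C9 and to oxygen, and a new imine, in which C3 now bears C4 with its hydroxyl group. The two barriers told here count from the minimum at the reactant end of the path; in this class one molecule passes through the saddle point; all at B3LYP-D3(BJ)/def2-SVP in the gas phase, the geometries and harmonic frequencies too. Zero-point energy is what a molecule's vibrations keep at absolute zero; a barrier takes in its change from starting point to saddle point. This step's barrier goes from 89.9 kcal/mol in electronic energy to 86.6 kcal/mol with zero-point energy: by -3.3 kcal/mol. Over 406 counted steps of the class: a median correction of -2.8 kcal/mol, -3.8 kcal/mol to -2.0 kcal/mol for four in five; this step's correction lies inside that range. With only the electronic barrier of a further step in hand: take off 2.8 kcal/mol, keep 1.0 kcal/mol as margin; at least four of five counted steps lay inside. Applied here the rule yields 87.1 kcal/mol, the calculation 86.6 kcal/mol; that leaves 0.5 kcal/mol, which is inside the margin.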